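The reaction as drawn is `C[N-:2][N+:6]#[C:5]c1ccc(F)cc1.C[C:1]#[C:9]C(F)F>>C[n:2]1[n:6][c:5](-c2ccc(F)cc2)[c:9](C(F)F)[c:1]1C`. Take the groups before anything else. N2 carries a methyl group and the formal negative charge. Its neighbour N6 carries the formal positive charge and is joined by a triple bond to C5, and C5 carries the para-fluorophenyl ring. In the other partner, C1 and C9 are joined by a triple bond; C1 carries a methyl group and C9 a difluoromethyl group. Each reacting carbon therefore has a substituent, and the terminal nitrogen N2 has one too.

Comparing the two sides, two bonds form: C5-C9 and N2-C1. Every atom of both reactants stands in the product, where the four substituents sit on a closed ring of N2, N6, C5, C9 and C1. The step drawn here, read from left to right, is a 1,3-dipolar cycloaddition of a nitrile imine to an alkyne.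

A careful reader asks where any energy for this step comes from. The saddle point and the minima on both sides were optimised at B3LYP-D3(BJ)/def2-SVP in the gas phase, and every other level here is a single point on those structures. At the saddle point the reacting atoms form a ring of five atoms. What barrier does the level of the optimisation give? What does each other level give for these same structures, and how far does each value stand from the first?

Unless something else is named, barriers are counted from the complex of the two partners and given in electronic energy, in the gas phase, at B3LYP-D3(BJ)/def2-SVP. The starting value is a barrier of 10.6 kcal/mol above the complex of the two partners, in electronic energy at B3LYP-D3(BJ)/def2-SVP in the gas phase. What happens when the functional stays and the basis set is exchanged? On those geometries, the calculation brings a barrier of 9.0 kcal/mol above the complex of the two partners, in electronic energy at B3LYP-D3(BJ)/6-31G(d)//B3LYP-D3(BJ)/def2-SVP in the gas phase. And with that basis set and another functional? Here the saddle point stands at a barrier of 11.5 kcal/mol above the complex of the two partners, in electronic energy at M06-2X/6-31G(d)//B3LYP-D3(BJ)/def2-SVP in the gas phase. One level remains, with a third functional and a third basis set, and it brings a barrier of 9.8 kcal/mol above the complex of the two partners, in electronic energy at PBE0-D3(BJ)/def2-TZVP//B3LYP-D3(BJ)/def2-SVP in the gas phase.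

What lies between the two ends of the path? On the optimised minima, the calculation finds a reaction energy that comes to -105.0 kcal/mol between the minima at the two ends of the path, in electronic energy at B3LYP-D3(BJ)/def2-SVP in the gas phase. On the same geometries, the exchanged basis set brings a reaction energy that comes to -105.1 kcal/mol between the minima at the two ends of the path, in electronic energy at B3LYP-D3(BJ)/6-31G(d)//B3LYP-D3(BJ)/def2-SVP in the gas phase. The second functional on that basis set brings a reaction energy that comes to -112.1 kcal/mol between the minima at the two ends of the path, in electronic energy at M06-2X/6-31G(d)//B3LYP-D3(BJ)/def2-SVP in the gas phase. The remaining level brings a reaction energy that comes to -110.9 kcal/mol between the minima at the two ends of the path, in electronic energy at PBE0-D3(BJ)/def2-TZVP//B3LYP-D3(BJ)/def2-SVP in the gas phase.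

Back to the saddle point: how large is each difference from the level of the optimisation? Taking the levels in the same order, in electronic energy in the gas phase, the change from B3LYP-D3(BJ)/def2-SVP to B3LYP-D3(BJ)/6-31G(d)//B3LYP-D3(BJ)/def2-SVP lowers the barrier, counted from the complex of the two partners, by 1.6 kcal/mol. Next, in electronic energy in the gas phase, the change from B3LYP-D3(BJ)/def2-SVP to M06-2X/6-31G(d)//B3LYP-D3(BJ)/def2-SVP moves the barrier, counted from the complex of the two partners, by 0.9 kcal/mol: the two values count as about the same. For the remaining level, in electronic energy in the gas phase, the change from B3LYP-D3(BJ)/def2-SVP to PBE0-D3(BJ)/def2-TZVP//B3LYP-D3(BJ)/def2-SVP moves the barrier, counted from the complex of the two partners, by 0.8 kcal/mol: the two values count as about the same.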